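In `COC(=O)C[N:4]=[N+:9]=[N-:1].CN(C)[CH:2]=[CH2:5]>>COC(=O)C[N:4]1[N:9]=[N:1][CH2:5][C@@H:2]1N(C)C`, the bonds to be made are N4-C2 and N1-C5. The step drawn here, read from left to right, is a 1,3-dipolar cycloaddition of an azide to an alkene. The azide is methyl azidoacetate, a methyl ester whose methylene carbon carries a chain of three nitrogens through N4. In that chain, N9 is drawn with a formal positive charge and the terminal N1 with a formal negative charge. The alkene has two carbons: C2 bears one hydrogen and a dimethylamino group, and C5 is a methylene end. The new bonds join N4, the nitrogen on the ester arm, to C2, the carbon with the dimethylamino group, and the terminal N1 to C5. Gone are two double bonds: N4-N9 drops to a single bond, and C2-C5 drops to a single bond. The product is a neutral ring of five atoms in the sequence N4, N9, N1, C5, C2, with a double bond between N9 and N1. In this ring, N4 has three single bonds: to N9, to C2 and to the methylene carbon of the ester arm. C2 has four different neighbours and is drawn with a defined configuration. A reaction energy is the difference between the separate, relaxed molecules of the two sides; one set of geometries, optimised at B3LYP-D3(BJ)/def2-SVP, serves both levels; the energies are electronic, in the gas phase. For this step the calculation gives a reaction energy of -27.2 kcal/mol at M06-2X/def2-TZVP and of -30.7 kcal/mol at ωB97M-V/def2-TZVP; that is a shift of -3.5 kcal/mol. For this class (636 counted steps), the shift has a median of -3.4 kcal/mol, eight of ten from -4.0 kcal/mol to -2.8 kcal/mol; this step, one of those counted, lies inside that span. On a further step of the class, the estimate of the reaction energy at ωB97M-V/def2-TZVP is the value at M06-2X/def2-TZVP less 3.4 kcal/mol, usually to within 0.6 kcal/mol (how far the span above reaches from its median); that margin is on the change of level alone. For this step the rule yields -27.2 kcal/mol less 3.4 kcal/mol, that is -30.6 kcal/mol; at ωB97M-V/def2-TZVP the calculation gives -30.7 kcal/mol, 0.1 kcal/mol away, inside the margin.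

How often such an estimate holds was counted on some computed cases of the class; for further cases it may hold less often.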